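The bonds to be made and broken are read from the labelled reaction `CC(=O)N(C)[C:1]1=[CH:6][CH2:8][C:5](=O)[O:9][CH2:7]1>>CC(=O)N(C)[C:1]([CH:6]=[CH2:8])=[CH2:7].O=[C:5]=[O:9]`. Two bonds break, C8-C5 and C7-O9, and both lie in the ring of the reactant. No new bond appears between atoms that were unconnected: the other changes are changes of order along bonds already drawn. C8-C6 rises to a double bond, C1-C7 rises to a double bond, and O9-C5 rises to a double bond, while C6-C1 drops to a single bond. The reactant is a six-membered ring of five carbon atoms and one oxygen atom. Going round it, C1 is joined by its double bond to C6, C6 to the methylene carbon C8, C8 to the carbonyl carbon C5, C5 to the ring oxygen O9, O9 to the methylene carbon C7, and C7 back to C1. C1 also carries the amide nitrogen, which bears a methyl group and an acetyl group; this unit appears in the product as drawn, and none of its bonds changes. C5 carries a second oxygen outside the ring, so the ring contains an ester group at C5 and O9. Breaking C8-C5 and C7-O9 separates the ring into two fragments. One fragment holds C5, O9 and the carbonyl oxygen, and it is carbon dioxide. The other holds C7, C1, C6 and C8. Its double bonds C1-C7 and C8-C6 flank C6-C1, so this fragment is a diene, with the amide nitrogen on the inner carbon C1. The drawn bonds balance: three electron pairs are given up in the ring and three are taken up, with no outside reagent in the step. All of these changes belong to one step, from the ring to the two fragments.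

Energies are electronic, at B3LYP-D3(BJ)/def2-SVP; the barrier is counted from the minimum at the reactant end of the path; each number in a solvent rests on single points at the gas-phase geometries and is set against the gas phase; 0.5 kcal/mol or less counts as about the same. For this step the calculation gives a barrier of 40.8 kcal/mol in the gas phase. The path in question runs from the ring as drawn to the diene and carbon dioxide. In the conductor-like model acetonitrile lowers the barrier by 1.7 kcal/mol and toluene lowers it by 0.8 kcal/mol. In SMD acetonitrile lowers the barrier by 1.5 kcal/mol and toluene lowers it by 0.6 kcal/mol. Which of the two continuum models is used, the conductor-like one or SMD, moves the barrier by no more than 0.5 kcal/mol for either solvent. Charges are IAO charges. The labelled atoms are the ring atoms C1, C6, C8, C5, O9 and C7 as drawn: C8-C5 and C7-O9 break, C8-C6, C1-C7 and O9-C5 rise to double bonds, and C6-C1 drops to a single bond. At the transition state the labelled atoms bear about as much charge, signs aside, as at the reactant end of the path. In every 100 steps computed alike whose labelled atoms bear about as much charge, signs aside, at the transition state, acetonitrile in the conductor-like model lowers the barrier in 51, raises it in 16 and leaves it about the same in 33: this step belongs to the 51 with the lower barrier; in SMD acetonitrile lowers this step's barrier.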